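`C[S@@:8]([CH2:9][CH3:6])=[N:4]S(=O)(=O)c1ccccc1Cl`

S8 carries a methyl group and an ethyl group and stands in a double bond to N4. The ethyl group is attached through C9, and its end carbon C6 holds H6. N4 bears a sulfonyl group, and that group sits on a benzene ring with a chlorine substituent.

Which bonds change? The reaction as drawn is `C[S@@:8]([CH2:9][CH3:6])=[N:4]S(=O)(=O)c1ccccc1Cl>>[CH2:6]=[CH2:9].C[S:8][NH:4]S(=O)(=O)c1ccccc1Cl`. As drawn, from left to right, this step is a syn elimination of a sulfilimine over five centres, the nitrogen taking the beta hydrogen, giving an alkene and a sulfenamide. H6-N4 forms, and H6-C6 and C9-S8 break. C6-C9 rises to a double bond, and S8-N4 drops to a single bond.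

What would one expect from these groups? The forecaster reasoned that the sulfonyl group on N4 would make the proton harder to take. It thought that the weak polar sulfur-nitrogen bond would help the departure of C9. The forecaster assumed that an unactivated carbon-hydrogen bond and a simple alkene would offer no special help. The forecaster concluded that these opposing effects would set the barrier. For the overall balance, the forecaster reasoned that a nitrogen-hydrogen bond and a carbon-carbon pi bond would replace a carbon-hydrogen bond and a sigma bond to carbon. It judged the balance slightly downhill because the nitrogen-hydrogen bond would be strong and the sulfur-nitrogen double bond would relax.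

How high is the climb? Energies are given in electronic energy at ωB97M-V/def2-TZVP//B3LYP-D3(BJ)/def2-SVP in the gas phase, unless something else is named, and a barrier is counted from the reactant at its lowest located minimum. The calculation gives a barrier of 35.6 kcal/mol in electronic energy above the reactant at its lowest located minimum at ωB97M-V/def2-TZVP//B3LYP-D3(BJ)/def2-SVP in the gas phase. The blind forecast of 26.0 kcal/mol for the barrier in electronic energy above the reactant at its lowest located minimum at ωB97M-V/def2-TZVP//B3LYP-D3(BJ)/def2-SVP in the gas phase was 9.6 kcal/mol too low.

What does the level of theory do to that figure? The barrier in electronic energy above the reactant at its lowest located minimum in the gas phase, always with the saddle point and the minima on both sides as optimised at B3LYP-D3(BJ)/def2-SVP, comes to 25.0 kcal/mol at B3LYP-D3(BJ)/def2-SVP, 27.2 kcal/mol at B3LYP/6-31G(d), 30.1 kcal/mol at M06-2X/6-311+G(d,p) and 35.6 kcal/mol at ωB97M-V/def2-TZVP. Two of these levels can also be read as shifts. Set against B3LYP-D3(BJ)/def2-SVP, B3LYP/6-31G(d)//B3LYP-D3(BJ)/def2-SVP raises the barrier, counted from the reactant at its lowest located minimum, by 2.2 kcal/mol, both in electronic energy in the gas phase. The second shift belongs to the remaining hybrid functional: set against B3LYP-D3(BJ)/def2-SVP, M06-2X/6-311+G(d,p)//B3LYP-D3(BJ)/def2-SVP raises the barrier, counted from the reactant at its lowest located minimum, by 5.1 kcal/mol, both in electronic energy in the gas phase.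

What does a surrounding medium do? Going from the gas phase to a conductor-like polarizable continuum model of acetonitrile at B3LYP-D3(BJ)/def2-SVP, in electronic energy, raises the barrier, counted from the reactant at its lowest located minimum, by 3.7 kcal/mol, and going from the gas phase to the SMD (solvation model based on density) continuum model of acetonitrile at B3LYP-D3(BJ)/def2-SVP, in electronic energy, raises the barrier, counted from the reactant at its lowest located minimum, by 3.1 kcal/mol. For the second solvent, going from the gas phase to a conductor-like polarizable continuum model of toluene at B3LYP-D3(BJ)/def2-SVP, in electronic energy, raises the barrier, counted from the reactant at its lowest located minimum, by 2.0 kcal/mol, and going from the gas phase to the SMD (solvation model based on density) continuum model of toluene at B3LYP-D3(BJ)/def2-SVP, in electronic energy, moves the barrier, counted from the reactant at its lowest located minimum, by 1.0 kcal/mol, which counts as about the same.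

Where does the step lead? The path ends with a reaction energy of 0.4 kcal/mol in electronic energy between the minima at the two ends of the path at ωB97M-V/def2-TZVP//B3LYP-D3(BJ)/def2-SVP in the gas phase. The geometry's own method has a reaction energy of -7.9 kcal/mol in electronic energy between the minima at the two ends of the path at B3LYP-D3(BJ)/def2-SVP in the gas phase. The two sides, once apart, have a reaction energy of 6.9 kcal/mol in electronic energy between the separate, relaxed molecules of the two sides at ωB97M-V/def2-TZVP//B3LYP-D3(BJ)/def2-SVP in the gas phase. The blind forecast of -4.0 kcal/mol for the reaction energy in electronic energy between the separate, relaxed molecules of the two sides at ωB97M-V/def2-TZVP//B3LYP-D3(BJ)/def2-SVP in the gas phase was 10.9 kcal/mol too low.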